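Reading the groups off `C[C@@:5]1(CC#N)[CH:1]=[CH:7][C:6]1=O>>C/[C:5](CC#N)=[CH:1]/[CH:7]=[C:6]=O`: C5 carries a methyl group and a methylene that ends in the cyano group, and with those two plus its ring bonds to C1 and C6 it is a stereocentre. C6, one ring neighbour of C5, is the carbonyl carbon. C1, the other ring neighbour, is an alkene carbon with one hydrogen, double-bonded to C7, which has one hydrogen as well and closes the ring through its bond to C6. The reactant is a ketone in a four-membered ring, and C5, C1, C7 and C6 are the ring atoms. C6-C5 breaks and the ring opens to a chain. C6-C7 rises to a double bond, and C6 now has double bonds to C7 and to its oxygen. C1-C5 rises to a double bond, which makes C5 an alkene carbon. C7-C1 drops to a single bond.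

A card (the numbers of one class's reactions, counted together) of this reaction's class rests on 31 reactions that we have computed ourselves; each is, as drawn, an electrocyclic ring opening of a cyclobutenone to a vinylketene; these reactions all start from a cyclobutenone with one group or two groups at position 4 and a substituted alkyl group at position 3 or 4; for each the path counted is the one that forms the new stereogenic double bond in the (Z) form. The setting: electronic energy, ωB97M-V/def2-TZVP//B3LYP-D3(BJ)/def2-SVP, the gas phase; a barrier is measured from the minimum at the reactant end of the path. The card's median barrier is 30.5 kcal/mol, and eight of ten of its barriers lie between 24.9 kcal/mol and 32.5 kcal/mol. With each member left out in turn, the median of the others misses its barrier by 3.1 kcal/mol on the mean and comes within two kcal/mol for 45% of them. The estimate for this reaction is 29.9 kcal/mol: the median of the members beside it. The calculation on this reaction itself puts the barrier at 30.8 kcal/mol. Held against the range that eight in ten of the card's barriers fill, this barrier lies inside it. The estimate came out 0.9 kcal/mol too low, a miss smaller than the card's mean error of 3.1 kcal/mol. At the saddle point, C6-C5 measures 2.09 Å to 2.18 Å in eight of ten of the card's reactions, 2.12 Å by the card's estimate and 2.13 Å in the calculation.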